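What changes between the two sides of this step, atom by atom?

Begin with the groups in the drawing: `C[C:10](=[O:9])[C:4](C(F)(F)F)=[C:8]=[O:7].CO[C:3]#[CH:2]>>CO[c:3]1[o:9][c:10](C)[c:4](C(F)(F)F)[c:8](=[O:7])[cH:2]1`.

As drawn, from left to right, this step is a [4+2] cycloaddition of an alpha-oxoketene with an alkyne to a 4H-pyran-4-one.

In the alpha-oxoketene `C[C:10](=[O:9])[C:4](C(F)(F)F)=[C:8]=[O:7]`, C4 bears a trifluoromethyl group. C4 is also bonded to C10, the carbonyl carbon of an acetyl group, whose oxygen is O9, and it is joined by a double bond to C8, the ketene carbon, whose oxygen is O7. In the alkyne `CO[C:3]#[CH:2]`, C3 bears a methoxy group, C2 bears a hydrogen atom, and C3-C2 is the triple bond.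

The product `CO[c:3]1[cH:2][c:8](=[O:7])[c:4](C(F)(F)F)[c:10](C)[o:9]1` is built on one six-membered ring with a single oxygen in it. Its ring atoms, in order, are O9, C3, C2, C8, C4 and C10, and O7 is the carbonyl oxygen on C8.

Two new bonds stand on the product side. O9-C3 forms between the acetyl oxygen and the alkyne carbon with the methoxy group, and C8-C2 forms between the ketene carbon and the alkyne carbon with the hydrogen. No bond breaks. As drawn, O9-C10 drops to a single bond, C4-C8 drops to a single bond, and C10-C4 rises to a double bond. C3-C2 is a double bond in the ring.

A reaction energy is the difference between the separate, relaxed molecules of the two sides; the two levels differ in how the energy is computed, not in the structures: the geometries are those of B3LYP-D3(BJ)/def2-SVP; the comparison is of electronic energies in the gas phase.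

From B3LYP-D3(BJ)/def2-SVP to ωB97M-V/def2-TZVP this step's reaction energy goes from -73.4 kcal/mol to -68.0 kcal/mol: a shift of +5.4 kcal/mol.

In this class, with 277 steps counted, the shift has its median at +6.0 kcal/mol; +4.5 kcal/mol to +7.2 kcal/mol holds eight of ten; this step is among those counted and lies inside that span.

On a further step of the class, the class's rule gives that step's reaction energy at ωB97M-V/def2-TZVP as the one at B3LYP-D3(BJ)/def2-SVP plus 6.0 kcal/mol; 1.5 kcal/mol is the margin, that span's farthest reach from its median; the margin is on the shift between the two levels alone, not on how accurate either level is.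

On this step: -73.4 kcal/mol plus 6.0 kcal/mol gives -67.4 kcal/mol; the value computed at ωB97M-V/def2-TZVP is -68.0 kcal/mol, 0.6 kcal/mol away, inside the margin.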